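`O=Cc1ccc[c:7]([N+:3]#[C-:5])c1`

C7-C5 has to form and C7-N3 has to break. Look at the reactant `[C-:5]#[N+:3][c:7]1cccc(C=O)c1`: a six-membered carbon ring carries a formyl group and, on C7, a two-atom unit joined to the ring through its nitrogen. N3 is drawn with a formal plus charge and C5, at the open end, with a formal minus charge, and a triple bond links the two. In the product `[N:3]#[C:5][c:7]1cccc(C=O)c1` the same two atoms are still joined by a triple bond, but the unit now hangs from the ring through its carbon, and neither atom carries a formal charge. So C7 swaps one partner for the other inside the unit. The formyl group stays where it was drawn, and no other atom gets a new neighbour.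

As drawn, from left to right, this step is a rearrangement of an isocyanide to a nitrile.

I make molecules, so my questions are plain ones. How high is the saddle point between these two structures? How much energy separates the two sides? And how far do those numbers differ from one level of theory to the next, on the same structures?

The saddle point and the minima on both sides were optimised at B3LYP-D3(BJ)/def2-SVP in the gas phase, which makes that the geometry's own level. Each other level here is a single point on those structures.

What follows is electronic energy at B3LYP-D3(BJ)/def2-SVP in the gas phase wherever nothing else is named, with each barrier counted from the reactant at its lowest located minimum.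

In the calculation, the step from the isocyanide to the nitrile carries a 42.2 kcal/mol barrier in electronic energy above the reactant at its lowest located minimum at B3LYP-D3(BJ)/def2-SVP in the gas phase. The two sides of the step are separated by a -19.1 kcal/mol reaction energy in electronic energy between the separate, relaxed molecules of the two sides at B3LYP-D3(BJ)/def2-SVP in the gas phase.

A barrier quoted in a paper always belongs to some level, so I want the others set out next to these.

The first single point keeps the method of the geometry's level and changes the basis set. The computed step now has a 39.4 kcal/mol barrier in electronic energy above the reactant at its lowest located minimum at B3LYP-D3(BJ)/def2-TZVP//B3LYP-D3(BJ)/def2-SVP in the gas phase. For the two sides, the calculation arrives at a -20.8 kcal/mol reaction energy in electronic energy between the separate, relaxed molecules of the two sides at B3LYP-D3(BJ)/def2-TZVP//B3LYP-D3(BJ)/def2-SVP in the gas phase. Set against B3LYP-D3(BJ)/def2-SVP, B3LYP-D3(BJ)/def2-TZVP//B3LYP-D3(BJ)/def2-SVP lowers the barrier, counted from the reactant at its lowest located minimum, by 2.8 kcal/mol, both in electronic energy in the gas phase.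

Another level with a closely related name comes next. On the same structures it gives a 38.8 kcal/mol barrier in electronic energy above the reactant at its lowest located minimum at B3LYP/6-31G(d)//B3LYP-D3(BJ)/def2-SVP in the gas phase. Between the two sides stands a -21.4 kcal/mol reaction energy in electronic energy between the separate, relaxed molecules of the two sides at B3LYP/6-31G(d)//B3LYP-D3(BJ)/def2-SVP in the gas phase. Set against B3LYP-D3(BJ)/def2-SVP, B3LYP/6-31G(d)//B3LYP-D3(BJ)/def2-SVP lowers the barrier, counted from the reactant at its lowest located minimum, by 3.4 kcal/mol, both in electronic energy in the gas phase.

Now a different functional and a different basis set at once. The saddle point here comes out with a 37.4 kcal/mol barrier in electronic energy above the reactant at its lowest located minimum at M06-2X/6-311+G(d,p)//B3LYP-D3(BJ)/def2-SVP in the gas phase. The step as a whole comes with a -19.6 kcal/mol reaction energy in electronic energy between the separate, relaxed molecules of the two sides at M06-2X/6-311+G(d,p)//B3LYP-D3(BJ)/def2-SVP in the gas phase. Set against B3LYP-D3(BJ)/def2-SVP, M06-2X/6-311+G(d,p)//B3LYP-D3(BJ)/def2-SVP lowers the barrier, counted from the reactant at its lowest located minimum, by 4.8 kcal/mol, both in electronic energy in the gas phase.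

The last level returns to the basis set of the geometry's level and changes the functional alone. The saddle point then stands at a 42.1 kcal/mol barrier in electronic energy above the reactant at its lowest located minimum at ωB97X-D/def2-SVP//B3LYP-D3(BJ)/def2-SVP in the gas phase. The two sides are separated by a -18.7 kcal/mol reaction energy in electronic energy between the separate, relaxed molecules of the two sides at ωB97X-D/def2-SVP//B3LYP-D3(BJ)/def2-SVP in the gas phase. Set against B3LYP-D3(BJ)/def2-SVP, ωB97X-D/def2-SVP//B3LYP-D3(BJ)/def2-SVP moves the barrier, counted from the reactant at its lowest located minimum, by 0.1 kcal/mol, which counts as about the same, both in electronic energy in the gas phase.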